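Begin at the reactant end of the path, before any bond has started to change. The whole step, with labels on the reacting atoms, is `Brc1ccc(-c2ccc[c:8]([N+:9]#[C-:2])c2)cc1>>Brc1ccc(-c2ccc[c:8]([C:2]#[N:9])c2)cc1`. As drawn, from left to right, this step is a rearrangement of an isocyanide to a nitrile.

What do you have on the left? You have two benzene rings, each of six carbons, joined to one another by a single bond. One ring carries a bromine atom, straight across from the carbon that links it to the other ring. The other ring carries the isocyano group, and the ring carbon that bears this group is C8. Now read outward from the ring. C8 is bonded to N9, N9 is joined to C2 by a triple bond, and C2 is the terminal atom of the chain. The drawing puts a formal positive charge on N9 and a formal negative charge on C2, so the molecule as a whole is neutral.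

And on the right? You have the same two rings and the same bromine atom, but C8 now bears the cyano group. C8 is bonded to C2, C2 is joined to N9 by a triple bond, and N9 is the terminal atom. This structure is drawn with no formal charges.

Which bonds change, then? There are two of them. C8-C2 forms, and C8-N9 breaks. N9 and C2 stay joined to each other, with a triple bond drawn on both sides. So the chain reads C8, N9, C2 on the left and C8, C2, N9 on the right: the same three atoms, with the outer two in reversed order.

What sits at the reacting atoms? C8 is a ring carbon, and each of its two ring neighbours carries a hydrogen atom. One of those neighbours lies between C8 and the carbon that bears the bromophenyl ring, which places that ring meta to C8. N9 and C2 carry no further groups at all. The bromine atom stands on the other ring, para to the link between the rings.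

How far a bond has come means the share that it has made of its change in Wiberg bond order between the path's two ends; energies are electronic, at B3LYP-D3(BJ)/def2-SVP, in the gas phase, counted from the minimum at the reactant end of the path. The barrier comes to 42.2 kcal/mol, the reaction energy to -19.2 kcal/mol. At the saddle point C8-C2 measures 1.64 Å (bond order 0.68) and C8-N9 measures 1.79 Å (bond order 0.45). At the saddle point the two forming and breaking bonds have come 61% of their way on the mean; its class, 195 steps computed alike, has a median of 61%, with eight of ten from 53% to 62%: this step lies at that median. Three classes computed alike, in the order of their median reaction energies, each with that median and with the median of how far the bonds have come at its saddle points: 205 steps of the kind a 1,3-dipolar cycloaddition of a nitrile sulfide to an alkyne: -75.4 kcal/mol, 18%; this step's own class, 195 steps: -19.3 kcal/mol, 61%; 409 steps of the kind a retro-hetero-Diels-Alder loss of carbon dioxide from a 3,6-dihydro-2-pyranone to a diene: -0.4 kcal/mol, 53%. Within 8 points of the median of this step's class: there lie eight of ten or more of its steps, and so much a next step of the class has to allow for.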